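Read from the drawn structures, the two partners are `CC(C)(C)OC(=O)[CH:9]=[N+:7]=[N-:3]` and `Cl[C:4]#[CH:8]`. C9 carries a hydrogen and the tert-butyl ester group, and it is joined through N7 to the terminal nitrogen N3. In the alkyne, C4 bears the chlorine and C8 bears a hydrogen.

What must happen to reach `CC(C)(C)OC(=O)[C@H:9]1[N:7]=[N:3][C:4](Cl)=[CH:8]1`? The bond C9-C8 forms and the bond N3-C4 forms, so a ring closes. At the transition state the reacting atoms make a ring of five atoms, with the ester carbonyl group and the reacting C9-N7 double bond in the arrangement called s-trans.

How high would one put the climb from the structures alone? The forecaster reasoned that the ester group helps the contact of C9 with C8. It thought that the s-trans arrangement makes the path neither unusually easy nor unusually hard. The forecaster judged that an alkyne is a somewhat reluctant partner and that giving up its triple bond should cost energy. For the reaction energy, the forecaster argued that trading pi bonds for two sigma bonds should release much energy, but that it expected some of the gain to be withheld in a ring of this kind.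

Now an energy is needed, and with it a convention: unless something else is named, an energy here is an electronic energy at ωB97M-V/def2-TZVP on geometries from B3LYP-D3(BJ)/def2-SVP in the gas phase, and a barrier is counted from the separated molecules.

For the saddle point the calculation finds a barrier in electronic energy above the separated molecules at ωB97M-V/def2-TZVP//B3LYP-D3(BJ)/def2-SVP in the gas phase that comes to 18.7 kcal/mol. On the height of the climb, the blind forecast of 17.0 kcal/mol for the barrier in electronic energy above the separated molecules at ωB97M-V/def2-TZVP//B3LYP-D3(BJ)/def2-SVP in the gas phase came out 1.7 kcal/mol too low, which counts as a hit. Across the whole step there is a -53.5 kcal/mol reaction energy in electronic energy between the separate, relaxed molecules of the two sides at ωB97M-V/def2-TZVP//B3LYP-D3(BJ)/def2-SVP in the gas phase. The blind forecast of -45.0 kcal/mol for the reaction energy in electronic energy between the separate, relaxed molecules of the two sides at ωB97M-V/def2-TZVP//B3LYP-D3(BJ)/def2-SVP in the gas phase came out 8.5 kcal/mol too high.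

From where else can the count start? The two partners form a complex on the way in, and from that zero the same saddle point has a barrier in electronic energy above the complex of the two partners at ωB97M-V/def2-TZVP//B3LYP-D3(BJ)/def2-SVP in the gas phase that comes to 22.6 kcal/mol.

What do other levels make of the same geometries? Set side by side, the barrier in electronic energy above the separated molecules in the gas phase, always with the saddle point and the minima on both sides as optimised at B3LYP-D3(BJ)/def2-SVP, comes to 15.3 kcal/mol at B3LYP-D3(BJ)/def2-SVP, 18.3 kcal/mol at M06-2X/6-311+G(d,p), 17.1 kcal/mol at M06-2X/6-31G(d), 21.1 kcal/mol at ωB97X-D/def2-TZVP and 18.7 kcal/mol at ωB97M-V/def2-TZVP. Against the geometry's own level, going from B3LYP-D3(BJ)/def2-SVP to M06-2X/6-31G(d)//B3LYP-D3(BJ)/def2-SVP, in electronic energy in the gas phase, raises the barrier, counted from the separated molecules, by 1.8 kcal/mol. With the other basis, going from B3LYP-D3(BJ)/def2-SVP to M06-2X/6-311+G(d,p)//B3LYP-D3(BJ)/def2-SVP, in electronic energy in the gas phase, raises the barrier, counted from the separated molecules, by 3.0 kcal/mol. For the remaining functional, going from B3LYP-D3(BJ)/def2-SVP to ωB97X-D/def2-TZVP//B3LYP-D3(BJ)/def2-SVP, in electronic energy in the gas phase, raises the barrier, counted from the separated molecules, by 5.7 kcal/mol.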